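A: Start with `C[C:6](=[C:8]=O)/[CH:1]=[CH:5]/O`. C6 carries a methyl group and is joined to C8, the middle carbon of a ketene unit that ends in oxygen. On its other side C6 is joined to C1, and C1 is doubly bonded to C5, which bears a hydroxyl group.

B: And on the product side?

A: `C[C:6]1=[CH:1][CH:5](O)[C:8]1=O`, a four-membered carbon ring with a ring carbonyl at C8 and the hydroxyl group still on C5. C5-C8 forms. C6-C8 drops to a single bond, C6-C1 rises to a double bond, and C5-C1 drops to a single bond. Nothing breaks.

B: What did the forecaster make of that, seeing only the drawings?

A: The forecaster reasoned that a closure with a single new bond and no broken one should run through one transition state in one stage. It reasoned that C8 should be the electrophilic end, and that the hydroxyl group should push electron density toward C5, though the latter is probably mistaken, as an enol's hydroxyl group enriches the far carbon of the double bond, here C1. With that supposed help the forecaster expected a moderate activation for a ring closure of this kind.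

B: And the place of the saddle point?

A: The forecaster thought that a release of energy should pull the transition state toward the reactant side. It reasoned further that C5 and C8 would have to twist and pyramidalise (a mistake for C8, which goes from linear to trigonal planar), so that the guess should be central.

B: Then walk the path. Conventions, please.

A: For the energies, what follows is electronic energy at B3LYP-D3(BJ)/def2-SVP in the gas phase wherever nothing else is named, with each barrier counted from the minimum at the reactant end of the path. For the bonding, bond orders are Wiberg bond orders in the IAO basis.

B: Where do C5 and C8 stand at the start of the stretch?

A: In the calculation, at 1% of the stretch of the path in which the bonds change the electronic energy at B3LYP-D3(BJ)/def2-SVP in the gas phase is 11.3 kcal/mol above the minimum at the reactant end of the path, with C5-C8 at 2.50 Å (bond order 0.09).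

B: Next I would look at the same pair of atoms around the middle of the stretch.

A: There, at 50% of that stretch the energy is 22.3 kcal/mol, with C5-C8 at 1.99 Å (bond order 0.56).

B: Where is the top between those?

A: By the computed path, the transition state lies at 40% of the stretch of the path in which the bonds change. On its position: the blind forecast that the transition state would be central holds: judged by how far the bond changes have come, the transition state is central.

B: Does the bonding change in separate phases?

A: The forecast that the path would run in one stage holds: along the path the bonds change in one stage.

B: How high is the top?

A: The optimised saddle point gives a barrier of 24.2 kcal/mol in electronic energy above the minimum at the reactant end of the path at B3LYP-D3(BJ)/def2-SVP in the gas phase. A single-point energy on the same geometries yields a barrier of 25.1 kcal/mol in electronic energy above the minimum at the reactant end of the path at ωB97M-V/def2-TZVP//B3LYP-D3(BJ)/def2-SVP in the gas phase.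

B: And the height that was called in advance?

A: As for that number, the blind forecast of 22.0 kcal/mol for the barrier in electronic energy above the minimum at the reactant end of the path at B3LYP-D3(BJ)/def2-SVP in the gas phase was 2.2 kcal/mol too low.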